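`O=[N+]([O-])c1cccc([N:5]=[N+:9]=[N-:1])c1.C/[CH:6]=[CH:2]\C=O`

I have two bonds to make, N5-C6 and N1-C2, and this is the reaction that makes them: `O=[N+]([O-])c1cccc([N:5]=[N+:9]=[N-:1])c1.C/[CH:6]=[CH:2]\C=O>>C[C@@H:6]1[N:5](c2cccc([N+](=O)[O-])c2)[N:9]=[N:1][C@@H:2]1C=O`. Nothing is drawn as breaking outright. As drawn, from left to right, this step is a 1,3-dipolar cycloaddition of an azide to an alkene.

I read the left side. The azide chain runs N5, N9, N1, and N5 carries the aromatic ring with the nitro group. The alkene carbons are C6 and C2. C6 carries the methyl group, and C2 carries the carbonyl group. N5 bonds to C6 and N1 bonds to C2, so the chain and the alkene close into a ring of five atoms: C6, N5, N9, N1, C2. C6-C2 drops to a single bond. N5-N9 drops to a single bond as well. The formal charges on N9 and N1 are gone in the product.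

Now the saddle point. There the reacting atoms form a ring of five atoms. The carbonyl group on C2 is s-cis: its oxygen lies on the same side of its bond to C2 as the double bond C6-C2. I fix the geometry at B3LYP-D3(BJ)/def2-SVP in gas phase. The saddle point and the minima on both sides were optimised there. Every other level is a single point on those structures.

So I have three questions. How high is the saddle point? What does a change of level do to that number? What is the reaction energy at each level? I keep all three open and take them in turn.

One convention comes now: unless the sentence names something else, read every energy as electronic energy at B3LYP-D3(BJ)/def2-SVP in the gas phase and every barrier as measured from the separated molecules. I take the shifts before the barriers, one level at a time. From B3LYP-D3(BJ)/def2-SVP to M06-2X/6-311+G(d,p)//B3LYP-D3(BJ)/def2-SVP the barrier, counted from the separated molecules, rises by 4.3 kcal/mol; both barriers are in electronic energy in the gas phase. I turn to the remaining level. From B3LYP-D3(BJ)/def2-SVP to ωB97X-D/def2-TZVP//B3LYP-D3(BJ)/def2-SVP the barrier, counted from the separated molecules, rises by 7.6 kcal/mol; both barriers are in electronic energy in the gas phase.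

Now I write down the barriers themselves, starting at the geometry's own level. Keeping the structures of the saddle point and of the minima on both sides as B3LYP-D3(BJ)/def2-SVP gave them, the barrier in electronic energy above the separated molecules in the gas phase is 10.8 kcal/mol at B3LYP-D3(BJ)/def2-SVP, 15.1 kcal/mol at M06-2X/6-311+G(d,p) and 18.4 kcal/mol at ωB97X-D/def2-TZVP.

My last question concerns the two ends of the step. I start again at the geometry's own level, where the calculation finds a -24.1 kcal/mol reaction energy in electronic energy between the separate, relaxed molecules of the two sides at B3LYP-D3(BJ)/def2-SVP in the gas phase. Next comes a -29.6 kcal/mol reaction energy in electronic energy between the separate, relaxed molecules of the two sides at M06-2X/6-311+G(d,p)//B3LYP-D3(BJ)/def2-SVP in the gas phase. I close with a -25.8 kcal/mol reaction energy in electronic energy between the separate, relaxed molecules of the two sides at ωB97X-D/def2-TZVP//B3LYP-D3(BJ)/def2-SVP in the gas phase.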